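`CO[C:7]1=[CH:5][C@H:6](c2cccnc2)[C:1]1=O`

Bonds to make and break, all among the four labelled carbons C1, C5, C6 and C7: C1-C6, C1-C7, C5-C6 and C7-C5, read off `CO[C:7]1=[CH:5][C@H:6](c2cccnc2)[C:1]1=O>>CO[C:7](/[CH:5]=[CH:6]\c1cccnc1)=[C:1]=O`. As drawn, from left to right, this step is an electrocyclic ring opening of a cyclobutenone to a vinylketene.

The reactant is a four-membered carbocycle, and going round the ring gives C1, C7, C5, C6 and back to C1. C1 is the carbonyl carbon: its oxygen is doubly bonded outside the ring, and it has single bonds to C7 and C6. C7 bears a methoxy group through the oxygen, and C7-C5 is the ring's double bond. C5 bears one hydrogen. C6 is the saturated ring carbon and the drawn stereocentre. It bears one hydrogen and a pyridine ring, joined through the pyridine carbon two bonds away from the pyridine nitrogen.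

Nothing new gets joined here, since all four bonds on the list link carbons that are already neighbours. C1-C6 breaks, and the four-membered ring is lost. C1-C7 rises to a double bond. C5-C6 rises to a double bond. C7-C5 drops to a single bond.

The product is an open chain. New in it is the ketene unit: C1 now has two neighbours, its oxygen and C7, with a double bond to each, and C7 bears the methoxy group beside that unit. The other new feature is the double bond between C5 and C6, drawn cis, with C7 and the pyridine ring on the same side. C6 is a stereocentre no longer.

Geometries from B3LYP-D3(BJ)/def2-SVP; on them electronic energies in the gas phase, barriers from the minimum at the reactant end of the path. From M06-2X/def2-TZVP to ωB97M-V/def2-TZVP this step's barrier goes from 33.3 kcal/mol to 34.3 kcal/mol: by +1.0 kcal/mol. For that change the class's median is +1.0 kcal/mol over 95 steps computed alike; eight of ten lie between +0.6 kcal/mol and +1.5 kcal/mol; this step lies inside that span. Add the class's median to a barrier at M06-2X/def2-TZVP: in eight of ten or more of these steps the sum lay within 0.5 kcal/mol of the barrier at ωB97M-V/def2-TZVP; on a next step of the class allow for as much. On this step itself 33.3 kcal/mol with the median added gives 34.3 kcal/mol, 0.0 kcal/mol from the 34.3 kcal/mol at ωB97M-V/def2-TZVP: within that allowance; with nothing added the two barriers lie 1.0 kcal/mol apart; this step is one of the 95 steps counted.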